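`C[C:4]#[N+:6][O-:1].CC[C:5]#[C:2]C(=O)OC`

On the structures as drawn, a methyl group sits on C4, an ethyl group on C5 and a methyl ester group on C2: `C[C:4]#[N+:6][O-:1].CC[C:5]#[C:2]C(=O)OC>>CC[c:5]1[o:1][n:6][c:4](C)[c:2]1C(=O)OC`. The step drawn here, read from left to right, is a 1,3-dipolar cycloaddition of a nitrile oxide to an alkyne.

The nitrile oxide is a chain of three reacting atoms: C4, N6 and O1. C4 is joined to N6 by a triple bond. N6 carries a formal positive charge, and O1, bound to N6 by a single bond, carries a formal negative charge. Beyond these three atoms the molecule has only the methyl group on C4. The alkyne has its triple bond between C5 and C2. Neither of these carbons bears hydrogen: the ethyl group stands on C5, and the carbonyl carbon of the ester stands on C2, with the methoxy oxygen beyond it. The two ends of the alkyne therefore differ, as do the two ends of the nitrile oxide, and the drawing pairs them in one particular way. The carbon end of the chain, C4, meets C2, the carbon that bears the ester. The oxygen end, O1, meets C5, the carbon that bears the ethyl group. Two bonds form between the molecules: C4-C2 and O1-C5. In a drawing with localised bonds, the triple bond C4-N6 becomes a double bond, and the triple bond C2-C5 becomes a double bond. No bond of the ester group or of the ethyl group changes. What is new in the product is a ring of five atoms, closed through C4-C2 and O1-C5, with the formal charges gone; C4 keeps its methyl group, C2 its ester and C5 its ethyl group.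

B3LYP-D3(BJ)/def2-SVP for energies, geometries and harmonic frequencies alike, ideal gases at 298.15 K and 1 atm each; in this class two molecules meet at the saddle point, and barriers count from the separated molecules. Added here are the changes in zero-point energy and thermal enthalpy and the entropy term, which is minus the temperature times the change in entropy. In electronic energy 7.4 kcal/mol, in free energy 20.1 kcal/mol: this reaction's correction comes to +12.7 kcal/mol. By itself the entropy term is +12.5 kcal/mol: two molecules that moved freely are one unit at the saddle point, and that motion is now vibration. Over 118 counted reactions of the class: a median of +13.4 kcal/mol, +11.8 kcal/mol to +15.2 kcal/mol for four in five; here it lies inside that range. What to try on a further reaction of the class: add 13.4 kcal/mol, allow a margin of 1.8 kcal/mol; at least four cases in five stayed inside that. 7.4 kcal/mol plus 13.4 kcal/mol makes 20.8 kcal/mol; computed: 20.1 kcal/mol; the gap, 0.7 kcal/mol, lies inside the margin.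

How often such an estimate holds was counted on some computed cases of the class; for further cases it may hold less often.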